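The first thought on seeing `N[c:3]1[cH:7][cH:1][cH:9][n:2]1[CH3:4]>>N[C@:3]1([CH3:4])[CH:7]=[CH:1][CH:9]=[N:2]1` is of a methyl group on the move within one molecule. C4 is the methyl carbon, and in the drawn reactant it is bound to the ring nitrogen N2. The ring of that reactant has five members. Its atoms run N2, C3, C7, C1, C9 around the ring, and C3 carries the amino group. In the drawn product C4 sits on C3, which has become tetrahedral and keeps the amino group. One bond forms, C4-C3, and one breaks, C4-N2. N2-C9 and C1-C7 rise to double bonds, whereas C7-C3 and C9-C1 drop to single bonds. No other molecule takes part.

The forecaster reasoned that this shift would pass through a bridged triangle, with C4 partly bonded to both N2 and C3. Such a shift of a saturated carbon was thought to get poor help from orbital overlap. The forecaster argued that the ring would also have to give up the stabilisation of its closed conjugated system before the new bond was well formed. The forecaster judged that the amino group on C3 would help slightly and would leave that loss in place. The forecaster inferred a value for the barrier from these two costs. The forecaster assumed that the step would be strongly uphill, so the transition state should look more like the product than the reactant. The forecaster expected a late transition state with a nearly symmetric bridge. C4-C3 should be fairly advanced, and C4-N2 should be stretched to a slightly shorter distance.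

The energies come next. Energies are given in electronic energy at ωB97M-V/def2-TZVP//B3LYP-D3(BJ)/def2-SVP in the gas phase, unless something else is named, and a barrier is counted from the minimum at the reactant end of the path. For the step from end to end the calculation gives a reaction energy of 11.4 kcal/mol in electronic energy between the minima at the two ends of the path at ωB97M-V/def2-TZVP//B3LYP-D3(BJ)/def2-SVP in the gas phase. How high is the climb between those ends? Keeping the structures of the saddle point and of the minima on both sides as B3LYP-D3(BJ)/def2-SVP gave them, the barrier in electronic energy above the minimum at the reactant end of the path in the gas phase is 60.5 kcal/mol at B3LYP-D3(BJ)/def2-SVP, 59.7 kcal/mol at M06-2X/def2-TZVP and 58.7 kcal/mol at ωB97M-V/def2-TZVP. The blind forecast of 62.0 kcal/mol for the barrier in electronic energy above the minimum at the reactant end of the path at ωB97M-V/def2-TZVP//B3LYP-D3(BJ)/def2-SVP in the gas phase came out 3.3 kcal/mol too high.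

The geometry of the bridge is the next question. The bond being broken has a C4-N2 distance of 1.44 Å at the reactant end of the path and a C4-N2 distance of 1.98 Å at the transition state. The forecast of 1.95 Å for C4-N2 came out 0.03 Å too short, which counts as a hit. On the forming side the computed pair is a C4-C3 distance of 1.54 Å at the product end of the path and a C4-C3 distance of 2.05 Å at the transition state. The forecast of 2.00 Å for C4-C3 came out 0.05 Å too short, which counts as a hit.

Distances leave open how the electrons are shared out, and bond orders and charges speak to that. Bond orders are Wiberg bond orders in the IAO basis and charges are IAO charges, at B3LYP-D3(BJ)/def2-SVP. The two bonds at the methyl carbon appear as C4-C3 with a bond order of 0.38 at the transition state and C4-N2 with a bond order of 0.43. Around the ring the calculation has N2-C9 with a bond order of 1.40 and C1-C7 with a bond order of 1.46. The remaining ring bonds stand as C7-C3 with a bond order of 1.29 and C9-C1 with a bond order of 1.39. For the ring nitrogen the charges pair up as N2 with a charge of -0.09 e at the reactant end of the path and N2 with a charge of -0.26 e at the transition state. The receiving ring carbon has C3 with a charge of 0.12 e at the reactant end of the path and C3 with a charge of 0.24 e at the transition state.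

The last question is the look of the saddle point along the whole path. Along the path the bonds change in one stage. C4-C3 has made 39% of its change in bond order at the transition state, and C4-N2 has made 57% of its change in bond order. The two forming and breaking bonds have made 48% of their change in bond order on average. The blind forecast that the transition state would be late does not hold: the transition state is central.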